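Trace the reaction `CC(=O)[C:9]#[N+:1][S-:2].C1COC([C:3]#[N:8])O1>>CC(=O)[c:9]1[n:1][s:2][c:3](C2OCCO2)[n:8]1` along its path and give the position and the height of its barrier.

At the reactant end stand two molecules. In one partner, `CC(=O)[C:9]#[N+:1][S-:2]`, C9 carries the acetyl group and is joined to N1 by a triple bond. N1 bears a positive formal charge and is bonded to S2, which bears a negative formal charge and is the terminal atom of the molecule. The other partner, `C1COC([C:3]#[N:8])O1`, has a five-membered ring with two oxygen atoms, and one ring carbon stands between those oxygens. That carbon carries the cyano group, whose atoms are C3 and N8, joined by a triple bond, with N8 at the terminus.

The step drawn here, read from left to right, is a 1,3-dipolar cycloaddition of a nitrile sulfide to a nitrile.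

The product, `CC(=O)[c:9]1[n:1][s:2][c:3](C2OCCO2)[n:8]1`, holds a new five-membered ring made of one sulfur, two nitrogen and two carbon atoms, and the acetyl group and the oxygen-containing ring are its substituents. Two bonds form in this step: C9-N8 links the acetyl-bearing carbon to the cyano nitrogen, and S2-C3 links the sulfur to the cyano carbon. C9-N1 and N8-C3, drawn as triple bonds at the reactant end, lie in the new ring in the product.

Distances and energies along the path come next. What follows is electronic energy at B3LYP-D3(BJ)/def2-SVP in the gas phase wherever nothing else is named, with each barrier counted from the complex of the two partners. By bond order is meant the Wiberg bond order in the IAO basis. The atoms to watch are the four that make the new bonds: C9, N8, S2 and C3. At 26% of the stretch of the path in which the bonds change the electronic energy at B3LYP-D3(BJ)/def2-SVP in the gas phase is 10.2 kcal/mol above the complex of the two partners, with C9-N8 at 2.26 Å (bond order 0.17), S2-C3 at 2.65 Å (0.19).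

Where does the transition state lie on this stretch? The transition state lies at 33% of the stretch of the path in which the bonds change. How high is the barrier? The calculation gives a barrier in electronic energy above the complex of the two partners at B3LYP-D3(BJ)/def2-SVP in the gas phase that comes to 10.5 kcal/mol, and beside it stands a barrier in electronic energy above the complex of the two partners at ωB97M-V/def2-TZVP//B3LYP-D3(BJ)/def2-SVP in the gas phase that comes to 12.4 kcal/mol. How far have the bond changes come at this saddle point? Judged by how far the bond changes have come at the transition state, 20% on average (under 40% early, over 60% late), the transition state is early; the per cent of the stretch says where it lies on the way, which is another measure. The path runs in one stage.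

What lengths and bond orders do C9-N8 and S2-C3 reach toward the close of that stretch? At 98% of the stretch of the path in which the bonds change the electronic energy at B3LYP-D3(BJ)/def2-SVP in the gas phase is 37.5 kcal/mol below the complex of the two partners, with C9-N8 at 1.40 Å (bond order 1.19), S2-C3 at 1.85 Å (1.08).

At 98% of that stretch the path is not yet at its end: the energy there lies 7.5 kcal/mol above the minimum at the product end of the path. The step has a reaction energy in electronic energy between the minima at the two ends of the path at B3LYP-D3(BJ)/def2-SVP in the gas phase that comes to -45.0 kcal/mol. For steps of this kind the more reliable ωB97M-V/def2-TZVP puts the reaction energy about 8 kcal/mol lower than B3LYP-D3(BJ)/def2-SVP does, which would make it about -53 kcal/mol for this step.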